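The question asks which bonds change in the step `CCOC(=O)[C@H:7]1[CH2:5][CH:3]=[N:9]1>>CCOC(=O)/[CH:7]=[N:9]\[CH:3]=[CH2:5]` and how high its barrier is.

C5-C7 breaks. C5-C3 rises to a double bond, N9-C7 rises to a double bond, and C3-N9 drops to a single bond. That is the whole list: one sigma bond is lost, and no new bond forms between atoms that were apart.

The reactant as drawn is a four-membered ring built from C7, C5, C3 and N9, with the ethyl ester group on C7. C7 is its stereocentre and carries one hydrogen, C5 is the methylene of the ring, C3 carries one hydrogen, and N9 carries none. The ring holds one double bond, the one between C3 and N9.

Now take the atoms one at a time. C7 gives up its link to C5 and keeps its hydrogen and the ester group; its partner in a double bond is now N9, and its stereocentre is gone. C5 keeps both hydrogens and ends as a terminal methylene, doubly bonded to C3. C3 keeps its hydrogen and exchanges N9 for C5 as its double-bond partner. N9 keeps the same two neighbours, C3 and C7, and exchanges its double-bond partner from C3 to C7.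

The product as drawn is therefore an open chain running C5, C3, N9, C7, with the ester group at the C7 end and two double bonds separated by the single bond C3-N9. The ring is gone, the ester group's own bonds are untouched, every hydrogen stays on the atom that bore it, and both sides are neutral, with one molecule going in and one coming out. So the step is an isomerisation and a ring opening. At the transition state the ester carbonyl group is s-cis to the forming N9-C7 double bond. What the calculation has to supply is the height of the saddle point on the way from ring to chain.

Each number in a solvent rests on single points at the gas-phase geometries, in electronic energy at B3LYP-D3(BJ)/def2-SVP, and is set against the gas phase; the barrier is counted from the minimum at the reactant end of the path; up to 0.5 kcal/mol counts as about the same. The calculation gives this ring opening a barrier of 31.2 kcal/mol in the gas phase. In the conductor-like model acetonitrile lowers the barrier by 0.1 kcal/mol and toluene leaves it unchanged to the tenth of a kcal/mol: both count as about the same as in the gas phase. In SMD acetonitrile raises the barrier by 0.8 kcal/mol and toluene raises it by 0.7 kcal/mol. The two continuum models part most for acetonitrile: SMD gives a barrier 0.9 kcal/mol higher than the conductor-like model. The charges are IAO charges. The labelled atoms as drawn are C3, C5, C7 and the nitrogen N9 of the ring; at them C5-C7 breaks, C5-C3 rises to a double bond, N9-C7 rises to a double bond and C3-N9 drops to a single bond. The labelled atoms bear about as much charge, whatever its sign, at the transition state as at the reactant end of the path. In every 100 steps computed alike whose labelled atoms bear about as much charge, signs aside, at the transition state, acetonitrile in the conductor-like model lowers the barrier in 51, raises it in 16 and leaves it about the same in 33: this step belongs to the 33 with about the same barrier; in SMD acetonitrile raises this step's barrier.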